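In `CC(C)C(C)(C)[C:5]#[CH:1].C[S:2][OH:3]>>CC(C)C(C)(C)[C:5](=[CH2:1])[S@@:2](C)=[O:3]`, the alkyne carbon C1 is the terminal one and carries a single hydrogen, while C5 is bonded to a carbon that bears two methyl groups and an isopropyl group; in the other molecule, S2 carries a methyl group and O3, and O3 carries H3. The step drawn here, read from left to right, is a syn addition of a sulfenic acid to an alkyne over five centres, giving the vinyl sulfoxide. The left side holds two separate molecules, a branched terminal alkyne and the sulfenic acid; the right side holds one, the vinyl sulfoxide `[CH2:1]=[C:5]([S@@:2](C)=[O:3])C(C)(C)C(C)C`. Two bonds are new on the product side, C1-H3 and C5-S2. One bond is gone, O3-H3, as H3 passes from O3 to C1. C1-C5, drawn as a triple bond in the alkyne, is drawn as a double bond in the product. C1 is now a methylene end with two hydrogens, the former H3 among them. C5 is bonded to S2, to C1 and to the carbon with the two methyl groups. S2 is bonded to its methyl group, to C5 and to O3, with the sulfur-oxygen bond drawn double where the acid has it single. The product is drawn with a defined configuration at S2. One set of geometries, optimised at B3LYP-D3(BJ)/def2-SVP, serves both levels; all energies are electronic energies in the gas phase; each reaction energy is taken between the separate, relaxed molecules of the two sides. This step's reaction energy is -14.4 kcal/mol at B3LYP/def2-SVP and -24.3 kcal/mol at B3LYP-D3(BJ)/def2-SVP: the reaction energy shifts by -9.9 kcal/mol. For this class (289 counted steps), the shift has its median at -7.2 kcal/mol; -9.7 kcal/mol to -5.6 kcal/mol holds eight of ten; among those counted, this step lies under that span. For a further step in this class, its reaction energy at B3LYP/def2-SVP less 7.2 kcal/mol stands for the one at B3LYP-D3(BJ)/def2-SVP, with a margin of 2.5 kcal/mol (how far the span above reaches from its median); what the margin covers is the shift's spread among the counted steps, not the error of either level. This step by the rule: -14.4 kcal/mol less 7.2 kcal/mol comes to -21.6 kcal/mol, against -24.3 kcal/mol at B3LYP-D3(BJ)/def2-SVP, 2.7 kcal/mol away, outside the margin.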